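On the board we have `Br/[CH:8]=[CH:9]/[CH:7]=[CH2:3]` and `N#Cc1cccc([CH:1]=[O:4])c1`. In the bromide we read along the chain: bromine on C8, hydrogen alone on C9 and C7, and a methylene end at C3. In the aldehyde, C1 carries one hydrogen and the aryl ring, O4 is double-bonded to C1, and a cyano group stands on the ring.

We can join the two ends of the chain to the two atoms of the carbonyl in two ways. One pairing joins C3 to C1 and C8 to O4, as drawn in `Br/[CH:8]=[CH:9]/[CH:7]=[CH2:3].N#Cc1cccc([CH:1]=[O:4])c1>>N#Cc1cccc([C@H:1]2[CH2:3][CH:7]=[CH:9][C@@H:8](Br)[O:4]2)c1`; these are the meta paths, and in them C3-C1 and C8-O4 form. The other pairing joins C8 to C1 and C3 to O4, as drawn in `Br/[CH:8]=[CH:9]/[CH:7]=[CH2:3].N#Cc1cccc([CH:1]=[O:4])c1>>N#Cc1cccc([C@@H:1]2[C@@H:8](Br)[CH:9]=[CH:7][CH2:3][O:4]2)c1`; these are the ortho paths, and in them C8-C1 and C3-O4 form. Each product holds a six-membered ring. In the drawn products of both pairings, C1-O4, C3-C7 and C8-C9 each drop to a single bond. We also see C7-C9 rise to a double bond in all of them. The products differ around C8: in a meta product C8 carries bromine and O4, while in an ortho product C8 carries bromine and stands next to C1, which bears the aryl ring. Each pairing comes in an endo and an exo form: the endo meta path gives `N#Cc1cccc([C@H]2CC=C[C@@H](Br)O2)c1`, the exo ortho path `N#Cc1cccc([C@H]2OCC=C[C@@H]2Br)c1`, the exo meta path `N#Cc1cccc([C@@H]2CC=C[C@@H](Br)O2)c1` and the endo ortho path `N#Cc1cccc([C@H]2OCC=C[C@H]2Br)c1`.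

Let us hear what a forecaster expected from these drawings alone. The forecaster reasoned that C1 would be the electrophilic site. The forecaster thought that bromine on C8 would push the largest terminal coefficient onto C3. It reasoned that joining C3 to C1 would be the electronically matched alignment, and that lone-pair donation would stabilise a carbon carrying both bromine and oxygen. The ortho paths should press the bromine-bearing carbon against the aryl-bearing carbon, so both meta paths were expected to lie below both ortho paths. Within each pairing the forecaster expected that the endo path would lie below the exo path. The forecaster expected that the barriers would rise in the order endo meta, exo meta, endo ortho, exo ortho.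

One convention for the board: unless the sentence names something else, read every energy as electronic energy at ωB97M-V/def2-TZVP on geometries from B3LYP-D3(BJ)/def2-SVP in the gas phase and every barrier as measured from the separated molecules. On the ranking of the four barriers, the blind forecast that the barriers would rise in the order the endo meta path, the exo meta path, the endo ortho path and the exo ortho path does not hold: in rising order of the barrier in electronic energy above the separated molecules at ωB97M-V/def2-TZVP//B3LYP-D3(BJ)/def2-SVP in the gas phase: the endo ortho path, 23.4 kcal/mol, and the endo meta path, 23.5 kcal/mol, about the same; the exo meta path, 25.6 kcal/mol, and the exo ortho path, 26.0 kcal/mol, about the same.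

Now we walk to the saddle points, where the reacting atoms form a ring of six atoms. Our measure for the bonds needs fixing: bond orders are Wiberg bond orders in the IAO basis, at B3LYP-D3(BJ)/def2-SVP. The calculation has 2.01 Å for C3-C1 and 2.00 Å for C8-O4 at the transition state of the endo meta path, and the two forming bonds have made 42% of their change in bond order on average. Crossing to the other pairing, the optimised structure holds 2.19 Å for C8-C1 and 1.89 Å for C3-O4 at the transition state of the exo ortho path, and the two forming bonds have made 44% of their change in bond order on average. Back at the meta pairing, we read 2.06 Å for C3-C1 and 1.98 Å for C8-O4 at the transition state of the exo meta path, and the two forming bonds have made 42% of their change in bond order on average. The remaining saddle point has 2.14 Å for C8-C1 and 1.90 Å for C3-O4 at the transition state of the endo ortho path, and the two forming bonds have made 44% of their change in bond order on average.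

Now we set the barriers side by side. The barrier in electronic energy above the separated molecules at ωB97M-V/def2-TZVP//B3LYP-D3(BJ)/def2-SVP in the gas phase of the endo ortho path and that of the endo meta path lie 0.1 kcal/mol apart, which counts as about the same, and the endo ortho path and the endo meta path lie too close to name a winner. Against the exo paths, the picture has two entries. The barrier in electronic energy above the separated molecules at ωB97M-V/def2-TZVP//B3LYP-D3(BJ)/def2-SVP in the gas phase of the endo ortho path lies 2.2 kcal/mol below that of the exo meta path. The barrier in electronic energy above the separated molecules at ωB97M-V/def2-TZVP//B3LYP-D3(BJ)/def2-SVP in the gas phase of the endo ortho path lies 2.6 kcal/mol below that of the exo ortho path. The four barriers cover a range of 2.6 kcal/mol between the lowest and the highest value of the barrier in electronic energy above the separated molecules at ωB97M-V/def2-TZVP//B3LYP-D3(BJ)/def2-SVP in the gas phase in the series.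

Where do the four paths end up? In rising order of the reaction energy in electronic energy between the separate, relaxed molecules of the two sides at ωB97M-V/def2-TZVP//B3LYP-D3(BJ)/def2-SVP in the gas phase: the exo meta path, -30.7 kcal/mol; the endo meta path, -27.8 kcal/mol; the exo ortho path, -26.6 kcal/mol, and the endo ortho path, -26.3 kcal/mol, about the same. Does the reaction energy go along with the barrier here?

Among the four paths, in two of the three pairs that differ in both, the lower barrier in electronic energy above the separated molecules at ωB97M-V/def2-TZVP//B3LYP-D3(BJ)/def2-SVP in the gas phase goes with the higher reaction energy between the separate, relaxed molecules of the two sides, in the other one with the lower: the two do not go one way together; in one further pair the barrier differs though the reaction energy does not.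

Back at the saddle points, we ask where each one sits along its path. On that question, the transition state is central in all four paths. How evenly do the two forming bonds share the work? In rising order of the synchronicity at the transition state: the endo meta path, 0.83, and the exo meta path, 0.86, about the same; the exo ortho path, 0.93, and the endo ortho path, 0.94, about the same. Two more numbers go on the board, a 19.1 kcal/mol barrier in electronic energy above the separated molecules at B3LYP-D3(BJ)/def2-SVP in the gas phase on the endo meta path and a 20.0 kcal/mol barrier in electronic energy above the separated molecules at B3LYP-D3(BJ)/def2-SVP in the gas phase on the exo ortho path. Beside them we write a 21.1 kcal/mol barrier in electronic energy above the separated molecules at B3LYP-D3(BJ)/def2-SVP in the gas phase on the exo meta path and a 17.8 kcal/mol barrier in electronic energy above the separated molecules at B3LYP-D3(BJ)/def2-SVP in the gas phase on the endo ortho path.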